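`CS[c:2]1o[cH:1][cH:5][cH:3]1.COC(=O)OC[CH:6]=[O:4]`

Settle in, because today you get one reaction in six versions, and you can work through it with your eyes on the drawings. Look at the ring of six atoms in which the bonds change: C1, C5, C3 and C2 of a furan, then O4 and C6 of an aldehyde. Here is the methylthio member as drawn: `CS[c:2]1o[cH:1][cH:5][cH:3]1.COC(=O)OC[CH:6]=[O:4]>>COC(=O)OC[C@H:6]1[C@H:1]2O[C@:2](SC)([CH:3]=[CH:5]2)[O:4]1`.

What happens to those atoms? Two bonds form, C1-C6 and C2-O4. C6-O4 drops to a single bond. C5-C3 rises to a double bond, while C1-C5 and C3-C2 each drop to a single bond. In the product, C1, C6, O4, C2 and the furan oxygen make a ring of five atoms. Every member has the same aldehyde, `COC(=O)OC[CH:6]=[O:4]`, with its methyl carbonate group on the methylene next to C6.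

So what differs? The group on C2, and that is the atom that takes up O4. C1, on the other side of the furan oxygen, bears a hydrogen in each member. Sort the furans by the atom that joins the group to C2. In `Brc1ccco1` and `Clc1ccco1`, the bromo and chloro members, it is a halogen. In `COc1ccco1`, the methoxy member, it is oxygen, and in `CSc1ccco1`, the methylthio member, it is sulfur. In `CC(=O)Nc1ccco1`, the acetamido member, you find nitrogen, and in `CCc1ccco1`, the ethyl member, carbon.

Three questions are open for you. How high is each barrier? Which other quantity changes along with it? How far has each new bond come at the transition state?

Start with the energies. The level is ωB97M-V/def2-TZVP//B3LYP-D3(BJ)/def2-SVP in the gas phase, the energies are given in electronic energy and a barrier is counted from the separated molecules, unless something else is named. Each member's transition state is the exo one; the endo paths are not compared here. Now the climb itself. In rising order of the barrier in electronic energy above the separated molecules at ωB97M-V/def2-TZVP//B3LYP-D3(BJ)/def2-SVP in the gas phase: the methoxy member, 12.5 kcal/mol; the acetamido member, 14.6 kcal/mol; the methylthio member, 18.2 kcal/mol, and the ethyl member, 18.9 kcal/mol, about the same; the chloro member, 21.3 kcal/mol, and the bromo member, 21.9 kcal/mol, about the same. Across the six you are looking at a range of 9.4 kcal/mol between the lowest and the highest value of the barrier in electronic energy above the separated molecules at ωB97M-V/def2-TZVP//B3LYP-D3(BJ)/def2-SVP in the gas phase in the series.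

Next, put the two ends of the reaction side by side, the separate molecules and the product. In rising order of the reaction energy in electronic energy between the separate, relaxed molecules of the two sides at ωB97M-V/def2-TZVP//B3LYP-D3(BJ)/def2-SVP in the gas phase: the methoxy member, -8.4 kcal/mol; the acetamido member, -5.3 kcal/mol; the ethyl member, -3.8 kcal/mol, and the chloro member, -3.3 kcal/mol, and the bromo member, -2.8 kcal/mol, about the same; the methylthio member, -1.5 kcal/mol.

Does the reaction energy go along with the barrier here?

Among the six members, in nine of the eleven pairs that differ in both, the lower barrier in electronic energy above the separated molecules at ωB97M-V/def2-TZVP//B3LYP-D3(BJ)/def2-SVP in the gas phase goes with the lower reaction energy between the separate, relaxed molecules of the two sides, in the other two with the higher; in two further pairs the barrier differs though the reaction energy does not.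

Turn now to the transition state, where you need one convention for how far a bond has come: the bond orders are of Wiberg's kind, in the IAO basis, at B3LYP-D3(BJ)/def2-SVP. Where on the path does that point stand? The transition state is central in all six members. And how far has C1-C6 come in each member? In rising order of the share of its change in bond order that C1-C6 has made at the transition state: the chloro member, 63%, and the ethyl member, 63%, and the bromo member, 64%, and the methoxy member, 65%, about the same; the methylthio member, 71%, and the acetamido member, 75%, about the same. What about C2-O4, the bond at the atom with the group? In rising order of the share of its change in bond order that C2-O4 has made at the transition state: the acetamido member, 25%, and the methoxy member, 26%, about the same; the methylthio member, 33%, and the bromo member, 36%, and the chloro member, 36%, and the ethyl member, 37%, about the same. How evenly do the two bonds change? In rising order of the synchronicity at the transition state: the acetamido member, 0.50; the methoxy member, 0.58; the methylthio member, 0.64; the bromo member, 0.72, and the chloro member, 0.72, and the ethyl member, 0.74, about the same.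

Pick out the methoxy furan and compare its two bonds directly: at the transition state of the methoxy member, C1-C6 is further along than C2-O4. On average the two forming bonds stand at 46% of their change in bond order at the transition state of the methoxy member.

You have one quantity left to check, a plain distance that you can picture on the drawing. How many ångströms separate C2 and O4 at the transition state? In rising order of the length of C2-O4 at the transition state: the bromo member, 2.05 Å, and the chloro member, 2.05 Å, and the ethyl member, 2.05 Å, about the same; the methylthio member, 2.13 Å; the methoxy member, 2.19 Å; the acetamido member, 2.24 Å.

Does the barrier go along with the C2-O4 distance at the transition state?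

Among the six members, in ten of the eleven pairs that differ in both, the lower barrier in electronic energy above the separated molecules at ωB97M-V/def2-TZVP//B3LYP-D3(BJ)/def2-SVP in the gas phase goes with the longer C2-O4 distance at the transition state, in the other one with the shorter; in two further pairs the barrier differs though that distance does not.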